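Take the reaction as drawn, `C[N+:1](=[CH2:8])[N-:4]C(=O)C(F)(F)F.C1CC1[CH:6]=[CH2:9]>>C[N:1]1[CH2:8][C@H:6](C2CC2)[CH2:9][N:4]1C(=O)C(F)(F)F`, and start with the groups that you can read on or next to its reacting atoms. The step drawn here, read from left to right, is a 1,3-dipolar cycloaddition of an azomethine imine to an alkene.

What sits on the dipole? You have `C[N+:1](=[CH2:8])[N-:4]C(=O)C(F)(F)F`: N1 carries a methyl group and the formal positive charge, and it is double-bonded to C8, a methylene end with two hydrogens. N1 is also bonded to N4, which carries the formal negative charge. The other neighbour of N4 is a carbonyl carbon, and that carbon bears the trifluoromethyl group, so a trifluoroacetyl group sits directly on N4.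

And the alkene? You have `C1CC1[CH:6]=[CH2:9]`: C6 carries one hydrogen and a cyclopropyl group, and it is double-bonded to C9, a methylene end with two hydrogens.

Which bonds change? Look at the two ends of the dipole, C8 and N4, and at the two alkene carbons. Two bonds form: C8-C6 joins the methylene end of the dipole to the substituted alkene carbon, and N4-C9 joins the acylated nitrogen to the methylene end of the alkene. C8-N1 drops to a single bond, and C6-C9 drops to a single bond.

What is new in `C[N:1]1[CH2:8][C@H:6](C2CC2)[CH2:9][N:4]1C(=O)C(F)(F)F`? A five-membered ring of N1, C8, C6, C9 and N4 has closed, both formal charges are gone, and C6, with its cyclopropyl group, is now a stereocentre.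

Both barriers are electronic energies in the gas phase, counted from the separated molecules, on geometries from B3LYP-D3(BJ)/def2-SVP. The barrier of this step: 13.2 kcal/mol at M06-2X/def2-TZVP; 12.5 kcal/mol at ωB97M-V/def2-TZVP; the move, -0.7 kcal/mol. Among the 339 steps of its class computed alike the median move is -0.7 kcal/mol; between -1.2 kcal/mol and -0.1 kcal/mol lie eight of ten: this step lies inside that span. For a next step computed alike, put the ωB97M-V/def2-TZVP barrier at the M06-2X/def2-TZVP barrier plus the class's median, allowance 0.6 kcal/mol: in eight of ten cases or more a counted step stayed within the allowance. If nothing is added, this step's barrier at M06-2X/def2-TZVP is 0.7 kcal/mol off the one at ωB97M-V/def2-TZVP; the class's median added gives a sum of 12.5 kcal/mol, 0.0 kcal/mol away: within the allowance. This step belongs to the 339 steps counted.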